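Let us start with the bonds that have to be made and broken in `C[C@@:5]1([CH:3]=O)[CH:2]=[CH:9][CH:1]=[C:8]1C(F)(F)F>>C[C:5]1=[CH:2][CH:9]=[CH:1][C@:8]1(C(F)(F)F)[CH:3]=O`: C3-C8 has to form and C3-C5 has to break. As drawn, from left to right, this step is a [1,5]-sigmatropic shift of an acyl group around a cyclopentadiene ring.

What is the reactant? You have a ring of five carbons, which runs C5, C2, C9, C1, C8 and back to C5. The double bonds are drawn between C2 and C9 and between C1 and C8, with a single bond between C9 and C1. C5 is the one saturated ring carbon. What does it carry? A methyl group and a formyl group, whose carbon is C3. With its two ring neighbours, C2 and C8, that makes four different substituents, and the configuration at C5 is drawn as defined. C8 bears the trifluoromethyl group, and C1, C9 and C2 each bear one hydrogen.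

What happens to the ring's bonds? C9-C2 drops to a single bond and C8-C1 drops to a single bond. C5-C2 rises to a double bond and C1-C9 rises to a double bond. And what stays as it is? The methyl group remains on C5, the trifluoromethyl group remains on C8, and C3 keeps its hydrogen and its double bond to oxygen.

What is new in the product, `C[C:5]1=[CH:2][CH:9]=[CH:1][C@@:8]1([CH:3]=O)C(F)(F)F`? C8 is now the saturated ring carbon, with the trifluoromethyl group and the formyl group on it. It too has four different substituents, and its configuration is drawn as defined. C5 now bears its methyl group as a ring carbon of a double bond.

Electronic energies in the gas phase, barriers from the reactant at its lowest located minimum; both levels on geometries from B3LYP-D3(BJ)/def2-SVP. This step's barrier is 25.6 kcal/mol at B3LYP-D3(BJ)/def2-SVP and 26.0 kcal/mol at B3LYP-D3(BJ)/def2-TZVP: it moves by +0.4 kcal/mol. Over 136 steps of the class, computed alike, that change has a median of +0.3 kcal/mol; its middle eight tenths run from -0.4 kcal/mol to +0.8 kcal/mol: this step lies inside that span. Between B3LYP-D3(BJ)/def2-SVP and B3LYP-D3(BJ)/def2-TZVP the class's median move is small, +0.3 kcal/mol: on a next step of this class computed alike it is the allowance that counts: 0.7 kcal/mol around the barrier at B3LYP-D3(BJ)/def2-SVP with the median added, as in eight of ten or more of these steps. On this step itself 25.6 kcal/mol with the median added gives 25.9 kcal/mol, 0.1 kcal/mol from the 26.0 kcal/mol at B3LYP-D3(BJ)/def2-TZVP: within that allowance; taken as it is, the barrier at B3LYP-D3(BJ)/def2-SVP misses that at B3LYP-D3(BJ)/def2-TZVP by 0.4 kcal/mol; this step is itself among the 136 steps counted.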